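How high is the climb for the step `Fc1ccc(C[C:9]#[CH:7])cc1.C[B:8](C)[Cl:1]>>C[B:8](C)/[C:9](Cc1ccc(F)cc1)=[CH:7]\[Cl:1]`? Partner A is `[CH:7]#[C:9]Cc1ccc(F)cc1`, which bears C7 and C9, and partner B is `C[B:8](C)[Cl:1]`, which bears Cl1 and B8. The step drawn here, read from left to right, is a haloboration of an alkyne, boron and the halogen adding to one side over four centres.

Start with the drawing. C9 is the inner alkyne carbon and carries the methylene link to the ring with the fluorine on it; C7 is the end carbon and carries only its hydrogen. B8 holds two methyl groups and Cl1. Two bonds form, C9-B8 and C7-Cl1, and one breaks, B8-Cl1, and the triple bond C9-C7 ends up a double bond. The chlorine moves from B8 to C7, and B8 ends on C9. Three questions open up from this. Which partner gives electrons? How long are the three reacting bonds at the saddle point, and how far has each come? Does the chlorine's move happen in a single passage, or does the path stop somewhere on the way?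

Throughout, by bond order is meant the Wiberg bond order in the IAO basis, by charge the IAO charge, at B3LYP-D3(BJ)/def2-SVP. For the electrons, compare the two possible pairings of filled and empty orbitals. The gap from the HOMO of partner A to the LUMO of partner B at B3LYP-D3(BJ)/def2-SVP, 6.0 eV, is smaller than the gap from the HOMO of partner B to the LUMO of partner A at B3LYP-D3(BJ)/def2-SVP, 7.2 eV. In the calculation, partner A has given up 0.26 e of charge at the transition state, and partner B has taken up 0.26 e of charge at the transition state.

Now the geometry. The optimised saddle point has lengths of 1.73 Å for C9-B8 and 2.40 Å for C7-Cl1 and 2.02 Å for B8-Cl1 at the transition state. The starting partner B has a B8-Cl1 distance of 1.79 Å at the reactant end of the path. The product has a C9-B8 distance of 1.58 Å at the product end of the path and a C7-Cl1 distance of 1.76 Å. How far has each bond travelled? C9-B8 has covered 62% of the way to its product bond order at the transition state, C7-Cl1 has covered 27% of the way to its product bond order, and B8-Cl1 has covered 40% of the way to its product bond order. At the transition state, C7-Cl1 is less advanced than C9-B8. For the chlorine itself, along the path C7-Cl1 and B8-Cl1 change together. The three forming and breaking bonds have made 43% of their change in bond order on average at the transition state, and the transition state is central. As for stops on the way, the path has a single stage.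

That leaves the height of the climb. For the energies, energies are given in free energy (harmonic, 1 atm) at ωB97M-V/def2-TZVP//B3LYP-D3(BJ)/def2-SVP in the gas phase and a barrier is counted from the complex of the two partners, unless something else is named. The calculation gives a 26.9 kcal/mol barrier at ωB97M-V/def2-TZVP//B3LYP-D3(BJ)/def2-SVP in the gas phase, in free energy (harmonic, 1 atm), above the complex of the two partners. For the end of the step, the computed figure is a -1.8 kcal/mol reaction energy at ωB97M-V/def2-TZVP//B3LYP-D3(BJ)/def2-SVP in the gas phase, in free energy (harmonic, 1 atm), between the minima at the two ends of the path.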